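`CCC(=O)[C:8]1=[CH:6][O:3][C:5]1(C)C>>CCC(=O)[C:8]([CH:6]=[O:3])=[C:5](C)C`

`COC(=O)O[C:8]1=[CH:6][O:3][C:5]1(C)C>>COC(=O)O[C:8]([CH:6]=[O:3])=[C:5](C)C`

As drawn, from left to right, either reaction is a four-electron ring opening of a 2H-oxete.

The single change between the two structures is the group on C8: the propanoyl member carries a propanoyl group there, bound through its carbonyl carbon, and the methoxycarbonyloxy member carries a methoxycarbonyloxy group, bound through an oxygen atom. Everything else in the two reactants is the same. Each reactant contains a four-membered ring of three carbons and one oxygen, with a carbon-carbon double bond inside the ring. Around that ring the atoms run C8, C6, O3, C5 and back to C8; C6 bears a hydrogen and C5 bears two methyl groups. In both reactions one bond breaks, O3-C5. No new bond appears between atoms that were apart. O3-C6 rises to a double bond. C8-C5 rises to a double bond. C6-C8 drops to a single bond. The varied group stands on a reacting atom: C8 keeps all its neighbours and is directly bonded to C5, where O3-C5 breaks. Each product is an open chain, with an aldehyde group at C6 attached to C8, a double bond from C8 to C5, the two methyl groups on C5, and the varied group on C8.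

The zero of both barriers is the reactant at its lowest located minimum; all barriers here are electronic energies in the gas phase; at 1.0 kcal/mol or less a gap counts as too close to call; the energies at both levels rest on the geometries optimised at B3LYP-D3(BJ)/def2-SVP.

At B3LYP/def2-SVP the barrier is 20.7 kcal/mol for the propanoyl member and 24.7 kcal/mol for the methoxycarbonyloxy member, a gap of 4.0 kcal/mol with the propanoyl member as the lower.

For the propanoyl member the barrier at B3LYP-D3(BJ)/def2-SVP is 19.7 kcal/mol, for the methoxycarbonyloxy member it is 23.9 kcal/mol: the two lie 4.2 kcal/mol apart, and the propanoyl member has the lower barrier.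

Set against B3LYP/def2-SVP, B3LYP-D3(BJ)/def2-SVP moves the propanoyl member's barrier by -1.0 kcal/mol and the methoxycarbonyloxy member's by -0.8 kcal/mol; the methoxycarbonyloxy member's barrier less the propanoyl member's makes a gap of +4.0 kcal/mol before the change and of +4.2 kcal/mol after, a move of 0.2 kcal/mol.

For the 368 pairs counted in this class, which 264 reactions make up, the same change of level moves a barrier by 0.5 kcal/mol in the median and a pair's gap by 0.2 kcal/mol, sizes without sign; eight of ten gaps move by 0.4 kcal/mol or less; the order that is called at B3LYP/def2-SVP, in 294 pairs, stands at B3LYP-D3(BJ)/def2-SVP in 290, is turned round in none and is too close to call in 4; the count holds this pair too.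

Where a further pair of the class comes in, the estimate of the gap at B3LYP-D3(BJ)/def2-SVP is the gap at B3LYP/def2-SVP, to within 0.4 kcal/mol in eight cases of ten; a single barrier is another matter: its median move, 0.5 kcal/mol, is at least twice the gap's, 0.2 kcal/mol; these numbers leave aside how near either level comes to the truth.

This pair's gap moves by 0.2 kcal/mol, within the 0.4 kcal/mol that eight of ten keep; the order of the two holds, with the propanoyl member the lower at B3LYP/def2-SVP as at B3LYP-D3(BJ)/def2-SVP.

How often such an estimate holds was counted on some computed cases of the class; for further cases it may hold less often.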